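`CCS/[CH:1]=[CH:2]/[CH:9]=[CH2:4].C[N:8]=[O:3]`

Two bonds have to be made in this step: C4-N8 forms and C1-O3 forms. No bond is broken outright. In the drawn structures C4-C9 drops to a single bond, C2-C1 drops to a single bond, N8-O3 drops to a single bond, and C9-C2 rises to a double bond. The diene `[CH2:4]=[CH:9]/[CH:2]=[CH:1]/SCC` carries an ethylthio group on C1, and its partner `C[N:8]=[O:3]` carries a methyl group on N8. The product `CCS[C@@H]1C=CCN(C)O1` is a ring of six atoms with nitrogen and oxygen side by side. At the saddle point the reacting atoms form a ring of six atoms, and its shape is endo.

How high is the barrier of this one saddle point, and how does the figure depend on the way in which it is quoted? A convention is needed before any value: energies are given in electronic energy at ωB97M-V/def2-TZVP//B3LYP-D3(BJ)/def2-SVP in the gas phase, unless something else is named, and a barrier is counted from the separated molecules. In that convention the saddle point has a barrier of 11.3 kcal/mol in electronic energy above the separated molecules at ωB97M-V/def2-TZVP//B3LYP-D3(BJ)/def2-SVP in the gas phase.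

The kind of energy is varied next. With the vibrational ground state included, the calculation gives a barrier of 14.0 kcal/mol in electronic energy with zero-point energy above the separated molecules at ωB97M-V/def2-TZVP//B3LYP-D3(BJ)/def2-SVP in the gas phase. The thermal terms lead to a barrier of 12.9 kcal/mol in enthalpy above the separated molecules at ωB97M-V/def2-TZVP//B3LYP-D3(BJ)/def2-SVP in the gas phase. The step to free energy is taken on the same frequencies: going from electronic energy to free energy (harmonic, 1 atm) at B3LYP-D3(BJ)/def2-SVP in the gas phase raises the barrier, counted from the separated molecules, by 15.9 kcal/mol. The value that results is a barrier of 27.2 kcal/mol in free energy (harmonic, 1 atm) above the separated molecules at ωB97M-V/def2-TZVP//B3LYP-D3(BJ)/def2-SVP in the gas phase. Treating the low modes differently yields a barrier of 27.4 kcal/mol in free energy (low modes after Grimme, 1 atm) above the separated molecules at ωB97M-V/def2-TZVP//B3LYP-D3(BJ)/def2-SVP in the gas phase. The standard state of a free energy for dissolved species is a fixed reference concentration for every species, used in place of a fixed reference pressure. In that state, with the low modes treated in the same way, the computed value is a barrier of 25.5 kcal/mol in free energy (low modes after Grimme, 1 M) above the separated molecules at ωB97M-V/def2-TZVP//B3LYP-D3(BJ)/def2-SVP in the gas phase.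

What do other levels of theory give on unchanged geometries? Side by side, keeping the structures of the saddle point and of the minima on both sides as B3LYP-D3(BJ)/def2-SVP gave them, the barrier in electronic energy above the separated molecules in the gas phase is 0.6 kcal/mol at B3LYP-D3(BJ)/def2-SVP, 0.8 kcal/mol at B3LYP-D3(BJ)/6-31G(d), 8.3 kcal/mol at M06-2X/6-311+G(d,p), 10.1 kcal/mol at M06-2X/def2-TZVP and 11.3 kcal/mol at ωB97M-V/def2-TZVP. Against the level of the geometry itself the shifts are as follows. Set against B3LYP-D3(BJ)/def2-SVP, B3LYP-D3(BJ)/6-31G(d)//B3LYP-D3(BJ)/def2-SVP moves the barrier, counted from the separated molecules, by 0.1 kcal/mol, which counts as about the same, both in electronic energy in the gas phase. Set against B3LYP-D3(BJ)/def2-SVP, M06-2X/6-311+G(d,p)//B3LYP-D3(BJ)/def2-SVP raises the barrier, counted from the separated molecules, by 7.7 kcal/mol, both in electronic energy in the gas phase. Set against B3LYP-D3(BJ)/def2-SVP, M06-2X/def2-TZVP//B3LYP-D3(BJ)/def2-SVP raises the barrier, counted from the separated molecules, by 9.4 kcal/mol, both in electronic energy in the gas phase.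

The medium comes at the end, as continuum models applied to the same structures. For acetonitrile, going from the gas phase to a conductor-like polarizable continuum model of acetonitrile at B3LYP-D3(BJ)/def2-SVP, in electronic energy, raises the barrier, counted from the separated molecules, by 2.2 kcal/mol. With the other model of that solvent, going from the gas phase to the SMD (solvation model based on density) continuum model of acetonitrile at B3LYP-D3(BJ)/def2-SVP, in electronic energy, raises the barrier, counted from the separated molecules, by 1.6 kcal/mol. For toluene, going from the gas phase to a conductor-like polarizable continuum model of toluene at B3LYP-D3(BJ)/def2-SVP, in electronic energy, raises the barrier, counted from the separated molecules, by 1.2 kcal/mol. Finally, going from the gas phase to the SMD (solvation model based on density) continuum model of toluene at B3LYP-D3(BJ)/def2-SVP, in electronic energy, moves the barrier, counted from the separated molecules, by 0.8 kcal/mol, which counts as about the same.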